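The forecaster thought at once of a methyl transfer inside a small ring. Let us put the reaction on the board, `[H]/N=[CH:1]\[N:5](O)/[C:2](=N\[H])[CH3:7]>>[H]/N=[CH:1]\[CH3:7].N=[C:2]=[N:5]O`, and retell that reasoning before we look at any number.

The forecaster pictured C7, C2, N5 and C1 as a loop of four atoms. It reasoned that a saturated carbon handed from one carbon to another should be costly, because the migrating carbon would have to keep partial bonds to both partners at once. It argued that a four-centre array would forbid good overlap. The forecaster assumed that the products offer no great driving force, so the barrier was expected to be very high. On geometry, the forecaster pictured the methyl carbon about equally distant from its two partners, and it expected the forming bond to be a little longer than the breaking one. The forecaster judged bond making and bond breaking to be balanced, so it expected a central transition state.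

Now what we can read off the drawing ourselves. In the reactant `[H]/N=[CH:1]\[N:5](O)/[C:2](=N\[H])[CH3:7]`, the hydroxyl-bearing nitrogen N5 joins the two imine carbons, C1 and C2, and the methyl carbon C7 sits on C2. On the product side there are two molecules, `[H]/N=[CH:1]\[CH3:7]` and `N=[C:2]=[N:5]O`. So C7-C1 forms, C7-C2 breaks and N5-C1 breaks, and the four reacting atoms make a ring of four at the saddle point.

We turn to the geometry there. The calculation gives C7-C1 at 1.97 Å and C7-C2 at 2.33 Å and N5-C1 at 1.49 Å at the transition state. For the methyl carbon and its two partners, C7-C2 at the transition state, 2.33 Å, is longer than C7-C1, 1.97 Å.

Lengths tell only part of it, and we want bond orders and charges beside them; a word on what these mean: the charges are IAO charges and the bond orders are of Wiberg's kind, in the IAO basis, at B3LYP-D3(BJ)/def2-SVP on the data set's geometries. Around the methyl carbon the calculation gives a bond order of 0.49 for C7-C1 at the transition state and a bond order of 0.19 for C7-C2. On the nitrogen side it gives a bond order of 0.82 for N5-C1 and a bond order of 1.52 for N5-C2. On how far each has come: C7-C2 stands at 81% of its change in bond order, and C7-C1 stands at 48% of its change in bond order. For the third bond, N5-C1 stands at 26% of its change in bond order. Over the whole set, the three forming and breaking bonds have made 52% of their change in bond order on average. As for the charges, the calculation finds C7 with a charge of -0.55 e and C2 with a charge of 0.35 e.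

The geometry and the bonding are on the board, and we turn to the energies. On the convention: the level is B3LYP-D3/TZVP in the gas phase and the energies are given in electronic energy, unless something else is named; a barrier is counted from the reactant as the data set optimised it on its own. The RGD1 data set gives the energies, at B3LYP-D3/TZVP; ours, on the set's geometries, are the bond orders and charges, at B3LYP-D3(BJ)/def2-SVP; the set assigned the saddle point to this reaction with a trained classifier, and it reports no path followed from it at a DFT level. The calculation gives a barrier in electronic energy at B3LYP-D3/TZVP in the gas phase (above the reactant as the data set optimised it on its own) that comes to 99.6 kcal/mol. Between the two sides it gives a reaction energy of 28.4 kcal/mol in electronic energy at B3LYP-D3/TZVP in the gas phase (between the molecules of the two sides, each as the data set optimised it on its own). For the way back it gives a reverse barrier in electronic energy at B3LYP-D3/TZVP in the gas phase (above the separate products, each as the data set optimised it on its own) that comes to 71.2 kcal/mol.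

Now we go through the items one by one. On the forming bond: the blind forecast of 2.15 Å for C7-C1 at the transition state is 0.18 Å longer than the calculated value. On the breaking carbon-carbon bond: the forecast of 2.00 Å for C7-C2 is 0.33 Å shorter than the calculated value. On the character of the saddle point: the blind forecast that the transition state would be central holds: this is a central transition state. On the height: the blind forecast of 60.0 kcal/mol for the barrier in electronic energy at B3LYP-D3/TZVP in the gas phase (above the reactant as the data set optimised it on its own) lies 39.6 kcal/mol under the calculated value.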